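`CC(=O)/[CH:2]=[N+:4](/C)[O-:8].C[C:3](C1CC1)=[CH2:9]`

Five atoms make up the ring in which the bonds change: C2, N4 and O8 of the one partner, C3 and C9 of the other. The reaction as drawn is `CC(=O)/[CH:2]=[N+:4](/C)[O-:8].C[C:3](C1CC1)=[CH2:9]>>CC(=O)[C@H:2]1[N:4](C)[O:8][C@:3](C)(C2CC2)[CH2:9]1`. The step drawn here, read from left to right, is a 1,3-dipolar cycloaddition of a nitrone to an alkene.

The first partner is `CC(=O)/[CH:2]=[N+:4](/C)[O-:8]`. Here C2 carries a hydrogen and an acetyl group and is joined by a double bond to N4. N4 bears a methyl group and a formal positive charge, and O8, bound to N4, bears a formal negative charge. The second partner is `C[C:3](C1CC1)=[CH2:9]`. Its double bond runs from C9, a methylene end, to C3, which bears a methyl group and a cyclopropyl ring.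

Two bonds form, C2-C9 and O8-C3. They close the ring of `CC(=O)[C@H:2]1[N:4](C)[O:8][C@:3](C)(C2CC2)[CH2:9]1`, which runs from C2 through N4, O8, C3 and C9 and back to C2. C2-N4 drops to a single bond. C9-C3 drops to a single bond as well. The formal charges on N4 and O8 are gone in the drawn product. C2 there is bound to N4, C9, the acetyl carbon and a hydrogen, and C3 is bound to O8, C9, the methyl carbon and the cyclopropyl ring. C9 has become a methylene group of the ring, between C2 and C3. The transition state of the calculation is exo, with the methyl group as the reference group on the alkene, and s-trans at the carbonyl group on C2.

Two conventions hold for the path. Unless something else is named, an energy here is an electronic energy at B3LYP-D3(BJ)/def2-SVP in the gas phase and a barrier is counted from the complex of the two partners. The bond orders are of Wiberg's kind, in the IAO basis. Along the path the bonds change in one stage.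

Which distances do C2-C9 and O8-C3 show on the way to the transition state, and at what energy? Once 25% of the stretch of the path in which the bonds change lies behind, the electronic energy at B3LYP-D3(BJ)/def2-SVP in the gas phase has come to 11.7 kcal/mol above the complex of the two partners; C2-C9 measures 2.42 Å (bond order 0.16), O8-C3 measures 2.35 Å (0.13).

Where does the transition state lie? 48% of the stretch of the path in which the bonds change lies before the transition state. Judged by how far the bond changes have come at the transition state, 39% on average (under 40% early, over 60% late), the transition state is early; the per cent of the stretch says where it lies on the way, which is another measure.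

How high does the transition state stand? The calculation gives a 15.7 kcal/mol barrier above the complex of the two partners, in electronic energy at B3LYP-D3(BJ)/def2-SVP in the gas phase. Beside it stands an 18.5 kcal/mol barrier above the complex of the two partners, in electronic energy at ωB97M-V/def2-TZVP//B3LYP-D3(BJ)/def2-SVP in the gas phase.

What do C2-C9 and O8-C3 show at the neighbouring point of the path? Once 49% of the stretch of the path in which the bonds change lies behind, the electronic energy at B3LYP-D3(BJ)/def2-SVP in the gas phase has come to 15.6 kcal/mol above the complex of the two partners; C2-C9 measures 2.13 Å (bond order 0.43), O8-C3 measures 2.12 Å (0.34). The point at 49% of that stretch is not the path's end: its energy stands 36.1 kcal/mol above the minimum at the product end of the path. The step has a -20.5 kcal/mol reaction energy between the minima at the two ends of the path, in electronic energy at B3LYP-D3(BJ)/def2-SVP in the gas phase.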